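`C[N:9](C)C.C1C[CH:4]([Br:5])C1`

Look at the two drawings as any bench chemist would. On one side stands a nitrogen, N9, carrying three methyl groups. On the other stands a cyclobutane ring, and its carbon C4 carries one bromine, Br5, and one hydrogen. C4 has two ring carbons as neighbours, so the reacting carbon is a secondary one inside a four-membered ring. Here is the step as drawn: `C[N:9](C)C.C1C[CH:4]([Br:5])C1>>C[N+:9](C)(C)[CH:4]1CCC1.[Br-:5]`.

The step drawn here, read from left to right, is a Menshutkin reaction (an amine with an alkyl halide).

Reading the two sides against each other, N9-C4 forms and C4-Br5 breaks. The ring stays whole. The left side carries no formal charge, while the right side has a positive nitrogen and a bromide anion.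

The forecaster pictured N9 attacking C4 from the side opposite Br5. It reasoned that the two ring carbons beside C4 would get in the way of the incoming nitrogen. The three methyl groups would also have to come close to the ring. The forecaster argued that the four-membered ring would resist the flattening of C4 on the way over the top. Bromide should be a good leaving group, and that should keep the barrier from being prohibitive. Weighing all this, the forecaster expected a barrier above that of a simple primary case.

How high is the climb? The level is ωB97M-V/def2-TZVP//B3LYP-D3(BJ)/ma-def2-SVP (with p functions on hydrogen) in a conductor-like polarizable continuum model of acetonitrile and the energies are given in electronic energy, unless something else is named; a barrier is counted from the separated molecules; the geometries were optimised in that medium too. The calculation arrives at a barrier in electronic energy above the separated molecules at ωB97M-V/def2-TZVP//B3LYP-D3(BJ)/ma-def2-SVP (with p functions on hydrogen) in a conductor-like polarizable continuum model of acetonitrile that comes to 15.4 kcal/mol. The blind forecast of 26.0 kcal/mol for the barrier in electronic energy above the separated molecules at ωB97M-V/def2-TZVP//B3LYP-D3(BJ)/ma-def2-SVP (with p functions on hydrogen) in a conductor-like polarizable continuum model of acetonitrile lies 10.6 kcal/mol over the calculated value.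

That figure is only the start, for the same saddle point can be quoted in several kinds of energy. The first correction brings a barrier in electronic energy with zero-point energy above the separated molecules at ωB97M-V/def2-TZVP//B3LYP-D3(BJ)/ma-def2-SVP (with p functions on hydrogen) in a conductor-like polarizable continuum model of acetonitrile that comes to 15.9 kcal/mol. Next on the list stands a barrier in enthalpy above the separated molecules at ωB97M-V/def2-TZVP//B3LYP-D3(BJ)/ma-def2-SVP (with p functions on hydrogen) in a conductor-like polarizable continuum model of acetonitrile that comes to 16.1 kcal/mol.

The free energy of activation is the difference in Gibbs free energy between the saddle point and the starting state, the quantity that sets the rate of a step.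

For this step there is a barrier in free energy (harmonic, 1 atm) above the separated molecules at ωB97M-V/def2-TZVP//B3LYP-D3(BJ)/ma-def2-SVP (with p functions on hydrogen) in a conductor-like polarizable continuum model of acetonitrile that comes to 26.6 kcal/mol. A separate treatment of the low modes gives a barrier in free energy (low modes after Grimme, 1 atm) above the separated molecules at ωB97M-V/def2-TZVP//B3LYP-D3(BJ)/ma-def2-SVP (with p functions on hydrogen) in a conductor-like polarizable continuum model of acetonitrile that comes to 27.5 kcal/mol. Changing the standard state brings a barrier in free energy (harmonic, 1 M) above the separated molecules at ωB97M-V/def2-TZVP//B3LYP-D3(BJ)/ma-def2-SVP (with p functions on hydrogen) in a conductor-like polarizable continuum model of acetonitrile that comes to 24.7 kcal/mol. Both changes at once give a barrier in free energy (low modes after Grimme, 1 M) above the separated molecules at ωB97M-V/def2-TZVP//B3LYP-D3(BJ)/ma-def2-SVP (with p functions on hydrogen) in a conductor-like polarizable continuum model of acetonitrile that comes to 25.6 kcal/mol.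

Where does the count begin? Counted from the complex of the two partners the barrier in electronic energy at B3LYP-D3(BJ)/ma-def2-SVP (with p functions on hydrogen) in a conductor-like polarizable continuum model of acetonitrile is 4.0 kcal/mol higher than counted from the separated molecules. One caution: in a basis of this size each partner borrows the other's basis functions once the two are close, which lowers the complex and the transition state by a few kcal/mol against the separated molecules (basis-set superposition). Beside these stands a barrier in electronic energy above the complex of the two partners at ωB97M-V/def2-TZVP//B3LYP-D3(BJ)/ma-def2-SVP (with p functions on hydrogen) in a conductor-like polarizable continuum model of acetonitrile that comes to 18.4 kcal/mol. The free-energy count comes to a barrier in free energy (low modes after Grimme, 1 M) above the complex of the two partners at ωB97M-V/def2-TZVP//B3LYP-D3(BJ)/ma-def2-SVP (with p functions on hydrogen) in a conductor-like polarizable continuum model of acetonitrile that comes to 19.3 kcal/mol.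

What remains is where the step leads. The forecaster reasoned that the new carbon-nitrogen bond and a bromide in a polar medium should release energy, and that the cyclobutyl group on the ammonium centre should take part of that back. It expected the ring to eat into the gain as well.

The calculation reports a -26.3 kcal/mol reaction energy in electronic energy between the separate, relaxed molecules of the two sides at ωB97M-V/def2-TZVP//B3LYP-D3(BJ)/ma-def2-SVP (with p functions on hydrogen) in a conductor-like polarizable continuum model of acetonitrile. The blind forecast of -5.0 kcal/mol for the reaction energy in electronic energy between the separate, relaxed molecules of the two sides at ωB97M-V/def2-TZVP//B3LYP-D3(BJ)/ma-def2-SVP (with p functions on hydrogen) in a conductor-like polarizable continuum model of acetonitrile lies 21.3 kcal/mol over the calculated value. The path itself has a -29.0 kcal/mol reaction energy in electronic energy between the minima at the two ends of the path at ωB97M-V/def2-TZVP//B3LYP-D3(BJ)/ma-def2-SVP (with p functions on hydrogen) in a conductor-like polarizable continuum model of acetonitrile. The geometry level shows a -29.6 kcal/mol reaction energy in electronic energy between the minima at the two ends of the path at B3LYP-D3(BJ)/ma-def2-SVP (with p functions on hydrogen) in a conductor-like polarizable continuum model of acetonitrile.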